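What can be read off the drawing alone? In the reactant `[H]/N=[C:8](/[CH:4]=O)[C:1](O)=[O:3]` the imine carbon C8 carries three neighbours: the nitrogen with its hydrogen, the formyl carbon C4, and the carboxyl carbon C1. C1 bears a hydroxyl group and the carbonyl oxygen O3. In the product `N=[C:8]=[C:1](O)[O:3][CH:4]=O` the formyl group sits on O3. The bond C4-O3 forms and the bond C8-C4 breaks. C1-C8 rises to a double bond, and C1-O3 drops to a single bond. The reacting atoms C8, C1, O3 and C4 form a ring of four atoms at the transition state.

What would one guess from this alone? The forecaster reasoned that a four-membered arrangement is costly and that the cumulated product lies high in energy, so the barrier should be high. It pictured O3 leaning into the formyl carbon as the opening move, and it expected the old carbon-carbon bond to give way only once that contact was made. The forecaster judged the product to be the less stable side, so the transition state should be late. The forecaster concluded that building one bond and then releasing the other would give the path two stages around its one saddle point.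

A sceptic needs conventions before any number. On the energies, barriers are counted from the minimum at the reactant end of the path; unless something else is named they are given in electronic energy, in the gas phase, at B3LYP-D3(BJ)/def2-SVP. On the bonds, by bond order is meant the Wiberg bond order in the IAO basis.

Where do the formyl carbon and its two partners stand on the way up? In the calculation, 24% into the stretch of the path in which the bonds change, the electronic energy at B3LYP-D3(BJ)/def2-SVP in the gas phase stands at 33.2 kcal/mol above the minimum at the reactant end of the path; C4-O3 is 2.03 Å long (bond order 0.15), C8-C4 is 1.71 Å long (0.80).

Where on this stretch does the summit sit? According to the computed path, the transition state lies at 55% of the stretch of the path in which the bonds change. Regarding its position: the blind forecast that the transition state would be late holds: judged by how far the bond changes have come, the transition state is late.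

How high is that summit? The path's top corresponds to a barrier in electronic energy above the minimum at the reactant end of the path at B3LYP-D3(BJ)/def2-SVP in the gas phase that comes to 62.4 kcal/mol. A single-point energy on the same geometries yields a barrier in electronic energy above the minimum at the reactant end of the path at ωB97M-V/def2-TZVP//B3LYP-D3(BJ)/def2-SVP in the gas phase that comes to 64.7 kcal/mol. The blind forecast of 46.0 kcal/mol for the barrier in electronic energy above the minimum at the reactant end of the path at B3LYP-D3(BJ)/def2-SVP in the gas phase was 16.4 kcal/mol too low.

The next thing to know is how each of the two bonds at C4 fares across the middle of the stretch. For the new bond, C4-O3 is half changed at 51% of the stretch of the path in which the bonds change. For the old one, C8-C4 is half changed at 49% of that stretch. Turning to the sequence, the blind forecast that C4-O3 would change before C8-C4 along the path stays open: the calculation does not settle it.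

What is left of the carbon-carbon contact beyond the summit, and what has the oxygen taken hold of? On the product side, 74% into the stretch of the path in which the bonds change, the electronic energy at B3LYP-D3(BJ)/def2-SVP in the gas phase stands at 51.9 kcal/mol above the minimum at the reactant end of the path; C4-O3 is 1.45 Å long (bond order 0.86), C8-C4 is 2.31 Å long (0.09).

One question remains, about the form of the path as a whole. The blind forecast that the path would run in two stages does not hold: the path has a single stage.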